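We start at the board with the groups on and next to the reacting atoms in `COC(=O)c1ccc([C:9]#[N+:2][CH-:5][C:6](C(F)(F)F)=[CH2:1])cc1>>COC(=O)c1ccc([C:9]2=[N:2][CH:5]=[C:6](C(F)(F)F)[CH2:1]2)cc1`. C9 carries a benzene ring, and the ester group stands at the opposite position of that ring. C6 carries the trifluoromethyl group, C1 is a methylene end, and C5 bears one hydrogen. The formal charges are drawn on the chain: plus on N2, minus on C5.

As drawn, from left to right, this step is a 1,5-electrocyclisation of a C-vinyl nitrile ylide.

Let us go through what the drawing asks of each bond. C9-C1 is the new bond. The product as drawn has a five-membered ring of C9, N2, C5, C6 and C1. C5-C6 rises to a double bond, and C6-C1 drops to a single bond. C9-N2 goes from the triple bond on the left to the double bond on the right. C5-N2 is drawn single on both sides, so the drawing leaves that bond open.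

That gives us our questions. How close are C9 and C1 at the saddle point? How far has each bond moved there? The calculation has a C9-C1 distance of 2.45 Å at the transition state, and the closed ring has a C9-C1 distance of 1.51 Å at the product end of the path.

The charges are IAO charges and the bond orders are of Wiberg's kind, in the IAO basis, at B3LYP-D3(BJ)/def2-SVP. The new bond shows a bond order of 0.32 for C9-C1 at the transition state, and C9-C1 stands at 25% of its change in bond order. Along the chain we find a bond order of 1.31 for C5-C6 and a bond order of 1.54 for C6-C1. Around N2 we find a bond order of 1.88 for C9-N2 and a bond order of 1.40 for C5-N2.

Where does this point lie between reactant and product, and how many stages does the path have? The saddle point is early, and along the path the bonds change in one stage.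

What happens to the charge at the two ends of the new bond? C9 goes from a charge of -0.03 e on C9 at the reactant end of the path to a charge of 0.05 e on C9 at the transition state. C1 goes from a charge of -0.29 e on C1 at the reactant end of the path to a charge of -0.32 e on C1 at the transition state.

Now the energies: what follows is electronic energy at ωB97M-V/def2-TZVP on geometries from B3LYP-D3(BJ)/def2-SVP in the gas phase, with each barrier counted from the reactant at its lowest located minimum, wherever nothing else is named. How high is the climb to the saddle point? It comes out as a barrier that comes to 9.0 kcal/mol above the reactant at its lowest located minimum, in electronic energy at ωB97M-V/def2-TZVP//B3LYP-D3(BJ)/def2-SVP in the gas phase.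

And where does the step end? The closed ring stands at a reaction energy of -53.2 kcal/mol between the reactant and the product, each at its lowest located minimum, in electronic energy at ωB97M-V/def2-TZVP//B3LYP-D3(BJ)/def2-SVP in the gas phase.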